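Which bonds have to be made, and which have to change their order, between which labelled atoms, in the step `[CH:5]#[N+:1][NH-:2].C[Si](C)(C)O[CH:7]=[CH2:6]>>C[Si](C)(C)O[C@@H:7]1[NH:2][N:1]=[CH:5][CH2:6]1`?

As drawn, from left to right, this step is a 1,3-dipolar cycloaddition of a nitrile imine to an alkene.

C5-C6 and N2-C7 have to be made: these are the two new single bonds of the step. No bond has to break outright. C6-C7 drops to a single bond from the double bond of the alkene. C5-N1 is drawn as a triple bond in the reactant and as a double bond in the product.

The nitrile imine `[CH:5]#[N+:1][NH-:2]` is a chain of three heavy atoms, C5, N1 and N2. C5 is its carbon end and bears one hydrogen. N1, in the middle, bears a formal positive charge and no hydrogen. N2, the nitrogen end, bears a formal negative charge and one hydrogen. Neither end carries any substituent beyond that hydrogen.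

The alkene `[CH2:6]=[CH:7]O[Si](C)(C)C` has two carbons. C6 is a terminal methylene with two hydrogens. C7 bears one hydrogen and an oxygen, and this oxygen is bonded in turn to a silicon atom with three methyl groups. This trimethylsilyloxy group is the one substituent on the alkene. As drawn, the carbon end of the nitrile imine is joined to the methylene end of the alkene, and the nitrogen end is joined to the carbon that bears the oxygen.

The product `C[Si](C)(C)O[C@H:7]1[CH2:6][CH:5]=[N:1][NH:2]1` holds a new five-membered ring of C5, N1, N2, C7 and C6, and it carries no formal charges. C7 now bears N2, the trimethylsilyloxy group and a hydrogen, and it is a stereocentre as drawn. C5 now bears C6, its hydrogen and a double bond to N1.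

Counted from the separated molecules; in this class two molecules meet at the saddle point; all at B3LYP-D3(BJ)/def2-SVP in the gas phase, the geometries and harmonic frequencies too.

Vibrations keep half a quantum each even at absolute zero: the zero-point energy; its change on the way to the saddle point goes into the barrier.

A correction of +1.4 kcal/mol leads from 3.7 kcal/mol in electronic energy to 5.1 kcal/mol with zero-point energy.

Over 176 counted reactions of the class: a median of +1.4 kcal/mol, +0.8 kcal/mol to +1.6 kcal/mol for four in five.

What to try on a further reaction of the class: add 1.4 kcal/mol, allow a margin of 0.6 kcal/mol; at least four cases in five stayed inside that.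

Here: 3.7 kcal/mol plus 1.4 kcal/mol makes 5.1 kcal/mol, against 5.1 kcal/mol computed: 0.0 kcal/mol apart, inside the margin.

How often such an estimate holds was counted on some computed cases of the class; for further cases it may hold less often.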